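`C/[C:3]([CH3:7])=[CH:4]/[CH:9]=[N:1]/c1cccc(C(F)(F)F)c1`

I start with what is drawn. N1 carries an aryl ring with a trifluoromethyl group in the meta position. N1 is joined to C9 by a double bond. C9 is joined to C4, and C4 is joined by a double bond to C3. C3 carries two methyl groups, and one of them is C7.

Here is the step: `C/[C:3]([CH3:7])=[CH:4]/[CH:9]=[N:1]/c1cccc(C(F)(F)F)c1>>C[C:3](=[CH2:7])/[CH:4]=[CH:9]\[NH:1]c1cccc(C(F)(F)F)c1`. The step drawn here, read from left to right, is a [1,5] sigmatropic shift of hydrogen from a methyl group, cis to the imine carbon and facing the lone pair of nitrogen, to the nitrogen of a 1-azadiene, giving a dienamine.

I read the changes off the drawing. C7, C3, C4, C9 and N1 make a chain of five atoms, and H7 travels from one end of it to the other. H7-C7 breaks and H7-N1 forms. C7-C3 rises to a double bond, and so does C4-C9. C3-C4 drops to a single bond, and so does C9-N1.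

How hard should this be? The forecaster reasoned that a strong carbon-hydrogen bond would have to break largely before the new bond could build. It reasoned that nitrogen at the end of the chain should bring the barrier below that of the all-carbon case. The forecaster thought the lone pair and the electronegativity of nitrogen would polarize the shift. It expected the hydrogen to move with some protonic character toward the basic nitrogen. It judged that the aryl ring on N1 would do little to hinder this.

The forecaster expected the change from imine to enamine to cost energy. It expected the loss of alkene substitution to add to that cost. It expected the extended conjugation with the aryl ring to compensate in part. The forecaster concluded that the step should be endothermic.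

I need a first energy now. Unless something else is named, an energy here is an electronic energy at ωB97M-V/def2-TZVP on geometries from B3LYP-D3(BJ)/def2-SVP in the gas phase and a barrier is counted from the reactant at its lowest located minimum. The calculation gives a 29.2 kcal/mol barrier above the reactant at its lowest located minimum, in electronic energy at ωB97M-V/def2-TZVP//B3LYP-D3(BJ)/def2-SVP in the gas phase. The blind forecast of 33.0 kcal/mol for the barrier in electronic energy above the reactant at its lowest located minimum at ωB97M-V/def2-TZVP//B3LYP-D3(BJ)/def2-SVP in the gas phase proved 3.8 kcal/mol too high.

That settles the bare electronic figure. Now I walk through the other kinds of energy, one at a time. Zero-point energy comes next, and with it I write down a 26.3 kcal/mol barrier above the reactant at its lowest located minimum, in electronic energy with zero-point energy at ωB97M-V/def2-TZVP//B3LYP-D3(BJ)/def2-SVP in the gas phase. Enthalpy is my next stop, with a 25.8 kcal/mol barrier above the reactant at its lowest located minimum, in enthalpy at ωB97M-V/def2-TZVP//B3LYP-D3(BJ)/def2-SVP in the gas phase.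

The free energy of activation is the free energy of the saddle point minus the free energy of the reactant. For that quantity I note a 27.2 kcal/mol barrier above the reactant at its lowest located minimum, in free energy (harmonic, 1 atm) at ωB97M-V/def2-TZVP//B3LYP-D3(BJ)/def2-SVP in the gas phase. Treating the low modes after Grimme gives a 27.0 kcal/mol barrier above the reactant at its lowest located minimum, in free energy (low modes after Grimme, 1 atm) at ωB97M-V/def2-TZVP//B3LYP-D3(BJ)/def2-SVP in the gas phase. Now I switch the standard state and record a 27.2 kcal/mol barrier above the reactant at its lowest located minimum, in free energy (harmonic, 1 M) at ωB97M-V/def2-TZVP//B3LYP-D3(BJ)/def2-SVP in the gas phase. The same switch with the Grimme treatment gives a 27.0 kcal/mol barrier above the reactant at its lowest located minimum, in free energy (low modes after Grimme, 1 M) at ωB97M-V/def2-TZVP//B3LYP-D3(BJ)/def2-SVP in the gas phase.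

Where does the step lead? I take a 1.6 kcal/mol reaction energy between the minima at the two ends of the path, in electronic energy at B3LYP-D3(BJ)/def2-SVP in the gas phase. I then get a 2.6 kcal/mol reaction energy between the minima at the two ends of the path, in electronic energy at ωB97M-V/def2-TZVP//B3LYP-D3(BJ)/def2-SVP in the gas phase. I also have a 2.6 kcal/mol reaction energy between the reactant and the product, each at its lowest located minimum, in electronic energy at ωB97M-V/def2-TZVP//B3LYP-D3(BJ)/def2-SVP in the gas phase. The blind forecast of 5.0 kcal/mol for the reaction energy in electronic energy between the reactant and the product, each at its lowest located minimum at ωB97M-V/def2-TZVP//B3LYP-D3(BJ)/def2-SVP in the gas phase proved 2.4 kcal/mol too high.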